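I begin with what is drawn: `Fc1ccc(N2C(S/C(=C\c3cc(c(cc3)O)OC[CH:5]=[CH2:9])C2=O)=S)cc1.Fc1ccc([C:1]#[N+:6][O-:8])cc1>>c1cc(F)ccc1[C:1]1=[N:6][O:8][C@H:5](COc2c(ccc(c2)/C=C2/C(N(C(S2)=S)c2ccc(F)cc2)=O)O)[CH2:9]1`. In the substrate, C5 and C9 make the double bond of the allyl ether, with C9 at the terminus. In the fluorophenyl nitrile oxide, C1 carries the aryl ring and is triply bonded to N6, and N6 carries O8. Two bonds must form: C9-C1 and C5-O8. The product carries a new five-membered ring. In that ring, C9-C5 is a single bond and C1-N6 is a double bond.

The drawing shows a cycloaddition of a nitrile oxide to a terminal alkene.

I take the forecast before any number. The forecaster was given the drawings, the bonds that change, the method and what was asked, and no number. The forecaster reasoned that C9-C1 would carry the greater part of the orbital overlap and of the energy gain. The forecaster judged that C9-C1 would have the length typical of a forming carbon-carbon bond. It expected C5-O8 to be the longer contact, with the oxygen, which it mistook for the less nucleophilic end, meeting the more substituted C5; in a nitrile oxide the oxygen is the more nucleophilic end.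

The forecaster assumed a usual height for such additions over separated partners. The forecaster thought the bending of the dipole at C1 and N6 would supply the bulk of the barrier. It expected the two partners to be bound to each other through their large ring surfaces and a hydroxyl group. The forecaster reasoned that part of this binding would be lost at the transition state. The dipole would have to sit over the terminal alkene, away from its best binding site. That loss should add to the barrier.

Now I turn to the calculation. The origin of both energies and geometries is a neural network potential named OrbMol v2. The potential was built to copy ωB97M-V/def2-TZVPD. Energies and geometries both include a correction from a small network trained on related steps at the potential's target DFT level. Numbers mean gas-phase electronic energy, measured from the complex of both partners.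

Height comes first for me. The calculation yields an activation barrier of 19.8 kcal/mol. The blind guess of 16.0 kcal/mol for the barrier proved 3.8 kcal/mol too low. For the whole step I note a -40.3 kcal/mol reaction energy, from one end of the path to the other. The start is one located arrangement of the partners, in one conformer, which need not be the lowest.

Now I want the picture at the saddle point. GFN2-xTB yielded charges and Wiberg bond orders. There I read a C9-C5 bond order of 1.68 at the saddle, a C1-N6 bond order of 2.04 and an N6-O8 bond order of 1.39. I check the partners next. The substrate has given up electron density at the transition state, and the fluorophenyl nitrile oxide has taken up electron density at the saddle point.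

I take the new bonds one at a time. The product has C9-C1 at 1.50 Å at the path's end. The saddle point shows a C9-C1 bond order of 0.28 in the transition state and a C9-C1 distance of 2.16 Å in the transition structure. The forecast of 2.21 Å for C9-C1 lay 0.05 Å too long.

The other new bond gets the same treatment. The product has a C5-O8 separation of 1.44 Å at the product end. The saddle point shows a C5-O8 bond order of 0.19 at the transition state and a C5-O8 distance of 2.28 Å in the transition structure. The forecast of 2.40 Å for C5-O8 lay 0.12 Å too long.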